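The 4-cyanophenyl member: `C/[N:5]=[C:2](\c1ccc(C#N)cc1)[O:4][c:6]1ccccc1>>C[N:5]([C:2](c1ccc(C#N)cc1)=[O:4])[c:6]1ccccc1`. The cyclobutyl member: `C/[N:5]=[C:2](\C1CCC1)[O:4][c:6]1ccccc1>>C[N:5]([C:2](C1CCC1)=[O:4])[c:6]1ccccc1`. Each of the two reactions drawn here, read from left to right, is a Chapman rearrangement.

Same in both reactions: a phenyl ring is bonded through its ring carbon C6 to O4, O4 sits on C2, C2 is double-bonded to N5, and N5 carries a methyl group. Each reactant is a phenyl imidate, with one further group on C2. Note to self, the bond changes are the same for the two members: C6-N5 forms and C6-O4 breaks, in a single drawn step, and the phenyl ring ends up on nitrogen. O4-C2 rises to a double bond and C2-N5 drops to a single bond.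

The one group that differs is the one on C2. Keep its position straight: C2 is neither end of the bond that forms or the bond that breaks. It stands next to O4 and N5, and it keeps all three of its neighbours, though two of those bonds change order. C6 is further off from the group, across O4 or N5. In the 4-cyanophenyl member the group is a benzene ring with a cyano group para to its point of attachment. In the cyclobutyl member it is a saturated four-carbon ring, attached through one ring carbon.

The products are tertiary amides. N5 carries the methyl group, the phenyl ring and C2, and O4 is the carbonyl oxygen. The product of the 4-cyanophenyl member has the 4-cyanophenyl group on C2, and the product of the cyclobutyl member has the cyclobutyl group there.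

The kind of energy and the medium stay the same throughout: electronic energy, in the gas phase; the zero of both barriers is the reactant at its lowest located minimum; a gap is called only where it is larger than 1.0 kcal/mol; one set of geometries, from B3LYP-D3(BJ)/def2-SVP, serves both levels. At M06-2X/def2-TZVP the barrier is 44.3 kcal/mol for the 4-cyanophenyl member and 43.2 kcal/mol for the cyclobutyl member; between the two lies a gap of 1.1 kcal/mol, the cyclobutyl member being the lower. At ωB97M-V/def2-TZVP the calculation gives 41.5 kcal/mol for the 4-cyanophenyl member and 40.5 kcal/mol for the cyclobutyl member; the gap, 1.0 kcal/mol, is too close to call. The change from M06-2X/def2-TZVP to ωB97M-V/def2-TZVP moves the 4-cyanophenyl member's barrier by -2.8 kcal/mol and the cyclobutyl member's by -2.7 kcal/mol: the gap (the cyclobutyl member's barrier less the 4-cyanophenyl member's) goes from -1.1 kcal/mol to -1.0 kcal/mol and so moves by 0.1 kcal/mol. Over 178 counted pairs, made of 132 reactions of this class, 3.0 kcal/mol is the median size of a barrier's move and 0.3 kcal/mol that of a gap's; eight of ten gaps move by 0.5 kcal/mol or less; among the 97 pairs with a called gap at M06-2X/def2-TZVP the order is the same at ωB97M-V/def2-TZVP for 88, the other way round for none and too close to call for 9; this pair is one of those counted. When a further pair of the class is taken up, carry the gap over from M06-2X/def2-TZVP to ωB97M-V/def2-TZVP unchanged and allow 0.5 kcal/mol, which covers eight cases of ten; the barriers themselves move at least twice as far: 3.0 kcal/mol in the median against 0.3 kcal/mol; these numbers leave aside how near either level comes to the truth. This pair's own move of the gap, 0.1 kcal/mol, lies within the 0.5 kcal/mol that covers eight cases of ten; the order of the two is called at M06-2X/def2-TZVP and too close to call at ωB97M-V/def2-TZVP.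

How often such an estimate holds was counted on some computed cases of the class; for further cases it may hold less often.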